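What happens to the barrier of this nitrone and alkyne cycloaddition when the propyl group on the alkyne's chain gives way to a (methoxycarbonyl)methyl group?

Let us begin with the drawing. The propyl member runs `C1C[N+:6]([O-:1])=[CH:2]C1.CCCC[C:8]#[CH:3]>>CCCC[C:8]1=[CH:3][C@H:2]2CCC[N:6]2[O:1]1`, from the nitrone `[O-:1][N+:6]1=[CH:2]CCC1` and the alkyne `[CH:3]#[C:8]CCCC`. The (methoxycarbonyl)methyl member keeps that nitrone and takes the alkyne `[CH:3]#[C:8]CCC(=O)OC`. In both, C2-C3 forms and O1-C8 forms. C3 bears only its hydrogen, and C8 bears the chain. The chain starts with a methylene on C8, and the group that is changed hangs on that methylene. It stands on no reacting atom, but on an atom next to one. In the ester member, the ester carbon sits two methylene units from C8.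

The forecaster reasoned that the ester group could not conjugate with the triple bond across those two methylene units. It reasoned that a weak inductive pull through the chain would remain, and that the ester carbonyl might make a long-range electrostatic contact with the nitrone. The forecaster argued that both effects would slightly favour the ester-bearing alkyne and would stay small for so remote a group. The forecaster concluded that the two barriers would be essentially equal, with the (methoxycarbonyl)methyl member very slightly lower.

Now for the energies: unless something else is named, barriers are counted from the separated molecules and given in electronic energy, in the gas phase, at ωB97M-V/def2-TZVP//B3LYP-D3(BJ)/def2-SVP. On the pair of barriers, the blind forecast that the two barriers would come out about the same does not hold: the barrier in electronic energy above the separated molecules at ωB97M-V/def2-TZVP//B3LYP-D3(BJ)/def2-SVP in the gas phase for the (methoxycarbonyl)methyl member, 10.4 kcal/mol, is lower than that for the propyl member, 13.0 kcal/mol. The blind forecast of 0.5 kcal/mol for the gap between the two barriers in electronic energy above the separated molecules at ωB97M-V/def2-TZVP//B3LYP-D3(BJ)/def2-SVP in the gas phase came out 2.1 kcal/mol too small. Put as one difference between the members, the barrier in electronic energy above the separated molecules at ωB97M-V/def2-TZVP//B3LYP-D3(BJ)/def2-SVP in the gas phase of the propyl member lies 2.6 kcal/mol above that of the (methoxycarbonyl)methyl member.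

Next, take a patient look at each transition state. For what follows, the bond orders are of Wiberg's kind, in the IAO basis and the charges are IAO charges, at B3LYP-D3(BJ)/def2-SVP. The changed group hangs from the C8 end of the alkyne. The bond to ask about next is O1-C8, and then C2-C3. The two members are about the same in the C2-C3 distance, the O1-C8 distance, the charge on C2, the charge on O1 and the charge on C8, all at the transition state. Now turn to the alkyne carbon that carries the hydrogen. The calculation places C3 with a charge of -0.30 e at the transition state of the propyl member beside C3 with a charge of -0.28 e at the transition state of the (methoxycarbonyl)methyl member. As for the position along the path, the transition state is early in both members.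

At the end of the step, the reaction energy in electronic energy between the separate, relaxed molecules of the two sides at ωB97M-V/def2-TZVP//B3LYP-D3(BJ)/def2-SVP in the gas phase for the (methoxycarbonyl)methyl member, -52.6 kcal/mol, and that for the propyl member, -51.6 kcal/mol, are about the same. To close, the barrier in electronic energy above the separated molecules at B3LYP-D3(BJ)/def2-SVP in the gas phase for the propyl member, 8.3 kcal/mol, is higher than that for the (methoxycarbonyl)methyl member, 3.9 kcal/mol.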